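`C[C:10]([CH3:1])=[CH:5][CH-:3][N+:9]#[C:4]C#N>>C[C:10](=[CH2:1])/[CH:5]=[CH:3]\[N:9]=[CH:4]\C#N`

`C[C:10]([CH3:1])=[CH:5][CH-:3][N+:9]#[C:4]c1ccccc1F>>C[C:10](=[CH2:1])/[CH:5]=[CH:3]\[N:9]=[CH:4]\c1ccccc1F`

Read from left to right, both reactions drawn here are of one class: each is a [1,6] shift of hydrogen from a methyl group, cis to the dipole on the far carbon of the vinyl group, to the nitrile carbon of a C-vinyl nitrile ylide, giving a 2-azatriene.

The one change: the group on C4 is a cyano group in the cyano member and a 2-fluorophenyl group in the 2-fluorophenyl member. Everything else in the two reactants is identical. Each reactant is an open chain. C10 carries two methyl groups and is double-bonded to C5; C5 is joined to C3, which has the formal negative charge; C3 is joined to N9, which has the formal positive charge; N9 is triple-bonded to C4. One methyl carbon on C10 is C1, and it bears H1, the hydrogen that moves.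

Same bond changes in both members. H1-C1 breaks and H1-C4 forms, in the same step. C1-C10 rises to a double bond, C5-C3 rises to a double bond, and C10-C5 drops to a single bond. The carbon-nitrogen triple bond at C4 becomes a double bond.

Worth keeping straight: the changed group sits directly on C4, an atom that gains a bond, the one to H1. Each product is a neutral open chain, with C4 bearing the former H1 and the changed group, and C1 now a methylene end.

Both media use one set of geometries, optimised in the gas phase; gaps of 1.0 kcal/mol or less are left uncalled; the barriers are given in electronic energy, all of them at B3LYP-D3(BJ)/def2-SVP; for either member a barrier is the height above the reactant at its lowest located minimum. In the gas phase the barrier is 13.5 kcal/mol for the cyano member and 12.3 kcal/mol for the 2-fluorophenyl member; the 2-fluorophenyl member's is the lower by 1.2 kcal/mol. The cyano member's barrier stands at 14.1 kcal/mol and the 2-fluorophenyl member's at 12.9 kcal/mol in a conductor-like polarizable continuum model of toluene, a gap of 1.2 kcal/mol with the 2-fluorophenyl member as the lower. The change from the gas phase to the conductor-like model of toluene moves the cyano member's barrier by +0.6 kcal/mol and the 2-fluorophenyl member's by +0.6 kcal/mol; the gap, the 2-fluorophenyl member's barrier less the cyano member's, stays at -1.2 kcal/mol: unchanged to the tenth. Over 123 counted pairs, made of 113 reactions of this class, the same change of medium moves a barrier by 0.6 kcal/mol in the median and a pair's gap by 0.1 kcal/mol, sizes without sign; eight of ten gaps move by 0.3 kcal/mol or less; taken over the 40 pairs whose gap is called in the gas phase: the same order in the conductor-like model of toluene in 35, the other order in none, too close to call in 5; the class's count takes in this pair too. Where a further pair of the class comes in, the gap in the gas phase stands for the gap in the conductor-like model of toluene, give or take 0.3 kcal/mol in eight cases of ten; a barrier by itself moves by 0.6 kcal/mol in the median, at least twice as far as a gap (0.1 kcal/mol); these numbers are on the change of medium alone, not on how true the continuum model is. With 0.0 kcal/mol, the move of this pair's gap lies within the allowance of 0.3 kcal/mol; the 2-fluorophenyl member has the lower barrier in the gas phase and in the conductor-like model of toluene alike: the order holds.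

How often such an estimate holds was counted on some computed cases of the class; for further cases it may hold less often.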